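`CC(=O)OC[C:2]1=[CH:9][C@H:8](C)[S:6](=O)(=O)[CH2:7]1>>CC(=O)OC[C:2](/[CH:9]=[CH:8]/C)=[CH2:7].O=[S:6]=O`

`C[C@@H:8]1[CH:9]=[C:2](Cl)[CH2:7][S:6]1(=O)=O>>C/[CH:8]=[CH:9]/[C:2](Cl)=[CH2:7].O=[S:6]=O`

Each of the two reactions drawn here, read from left to right, is a cheletropic loss of sulfur dioxide from a 3-sulfolene to a diene.

In the acetoxymethyl member and the chloro member alike, the starting molecule is a five-membered ring of four carbons and one sulfur, and the sulfur carries two oxygens. Going round the ring, the atoms run S6, C7, C2, C9, C8 and back to S6. C7 is a methylene, C8 carries a methyl group, and C9-C2 is the ring double bond. The bond work is the same in both: C8-S6 and C7-S6 break, and no new bond forms between separate atoms. C9-C2 drops to a single bond, while C8-C9 and C2-C7 each rise to a double bond. The one thing changed is the group on C2. In the acetoxymethyl member, C2 bears a methylene that carries the acetate ester through oxygen; in the chloro member, chlorine is bonded straight to C2. C2 is an end of neither breaking bond: it is bonded directly to C7, which loses S6, and it lies two bonds from C8 through C9. Each reaction gives sulfur dioxide and an open-chain diene. In that diene C7 is a terminal methylene, C8 keeps its methyl group, and C2 keeps the varied group. The C8-C9 double bond is drawn trans.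

One set of geometries, from B3LYP-D3(BJ)/def2-SVP, serves both kinds of energy, and the harmonic frequencies come from there too; the numbers compared are barriers at B3LYP-D3(BJ)/def2-SVP in the gas phase; either member's barrier starts from the reactant at its lowest located minimum; at 1.0 kcal/mol or less a gap counts as too close to call; to get the zero-point-corrected energy, the harmonic vibrations' zero-point energy is added to the electronic energy.

In electronic energy the calculation gives 16.2 kcal/mol for the acetoxymethyl member and 19.2 kcal/mol for the chloro member: the two lie 3.0 kcal/mol apart, and the acetoxymethyl member has the lower barrier.

The acetoxymethyl member's barrier stands at 14.3 kcal/mol and the chloro member's at 17.0 kcal/mol in the zero-point-corrected energy, a gap of 2.7 kcal/mol with the acetoxymethyl member as the lower.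

The change from electronic energy to the zero-point-corrected energy moves the acetoxymethyl member's barrier by -1.9 kcal/mol and the chloro member's by -2.2 kcal/mol; the gap, the chloro member's barrier less the acetoxymethyl member's, goes from +3.0 kcal/mol to +2.7 kcal/mol: a move of 0.3 kcal/mol.

Taking the counted pairs of the class together, 397 pairs of 293 reactions, the sizes of the moves have these medians: 1.9 kcal/mol for a barrier, 0.2 kcal/mol for a gap; for eight of ten gaps the move is 0.3 kcal/mol or less; the order that is called in electronic energy, in 225 pairs, stands in the zero-point-corrected energy in 211, is turned round in none and is too close to call in 14; this pair is among those counted.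

Should a further pair of this class come up, the estimate of the gap in the zero-point-corrected energy is the gap in electronic energy, to within 0.3 kcal/mol in eight cases of ten; a single barrier is another matter: its median move, 1.9 kcal/mol, is at least twice the gap's, 0.2 kcal/mol; these numbers leave aside how near the harmonic treatment comes to the truth.

The gap of this pair moves by 0.3 kcal/mol, which lies within the 0.3 kcal/mol of eight in ten; the pair's order holds: the acetoxymethyl member has the lower barrier in electronic energy and in the zero-point-corrected energy.

How often such an estimate holds was counted on some computed cases of the class; for further cases it may hold less often.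

With the geometries unchanged, a better level, ωB97M-V/def2-TZVP, gives electronic barriers of 30.7 kcal/mol for the acetoxymethyl member and 32.4 kcal/mol for the chloro member.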